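How high is the barrier for this step in our coupling? Let us start with the drawing and leave the energies for last.

`[Pd+:2](<-[P:4](C)(C)C)(<-[OH:5][B-:3](O)(O)[c:6]1ccc(cc1)F)[c:1]1c(C(F)(F)F)nn(-c2ccc(cc2)S(=O)(=O)NC(Nc2ccccc2)=O)c1C>>[Pd:2](<-[OH:5][B:3](O)O)(<-[P:4](C)(C)C)([c:6]1ccc(F)cc1)[c:1]1c(n(-c2ccc(cc2)S(NC(=O)Nc2ccccc2)(=O)=O)nc1C(F)(F)F)C`

In kind, the step is a transmetalation from boron to palladium. On the left, Pd2 carries a positive charge and holds C1, a carbon of a pyrazole ring, along with P4 and O5, which each give both electrons through an arrow. Both geometries and energies were obtained with OrbMol v2 (a neural network potential). The pyrazole has a trifluoromethyl group on one side of C1 and a methyl group on the other. One of its ring nitrogens carries a phenyl ring with a sulfonyl urea at the para position, and that urea ends in a further phenyl group. Our tail sits on the outer edge of the drawing, away from Pd2. P4 belongs to trimethylphosphine. O5 is a hydroxyl oxygen on B3, the negatively charged boron, which also carries two other hydroxyl groups and C6 of a para-fluorophenyl ring. In the end form the boron is neutral and hangs from Pd2 through O5, while the fluorophenyl ring sits on Pd2 directly.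

Which group moves, and where is it before it goes? C6 leaves B3 for Pd2. At the start C6 is bound to B3 and already reaches the fourth site on Pd2.

The drawing leaves the rest open. How are the groups arranged around Pd2 at the top? How far along is the transfer there? What do the groups that stay behind do, and what becomes of boron?

Around Pd2, C6 faces P4 and O5 faces C1 at the top. Now the bonds that change. Pd2-C6 is 2.16 Å at the top, against 2.32 Å at the outset and 2.03 Å at the finish. At the outset C6-B3 is 1.66 Å, at the top 1.98 Å. C6 sits between Pd2 and B3, and one angle follows it. The angle Pd2-C6-B3 runs from 86° at the outset to 77° at the top. The potential imitates ωB97M-V/def2-TZVPD. Now the bonds that stay. Pd2-O5 goes from 2.10 Å at the outset to 2.12 Å at the top. At the top Pd2-C1 reads 1.98 Å; it is 1.98 Å at the outset and 1.97 Å at the finish. Pd2-P4 is 2.22 Å at the outset, 2.28 Å at the top and 2.36 Å at the finish. Boron is the last atom to read, and its oxygens give its shape. The sum of the three oxygen-boron-oxygen angles at B3 goes from 329° at the outset to 341° at the top and to 360° at the finish.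

The scale is gas-phase electronic energy, from the starting form. This step has to clear an 11.3 kcal/mol barrier. The path was traced from a single initial conformer. Counted from the start, the final form is 5.5 kcal/mol lower. The end form then faces a return barrier of 16.8 kcal/mol. Only this step of the coupling was computed, starting from the bound boronate.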